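When the azide `CS(=O)(=O)[N:4]=[N+:5]=[N-:9]` adds across the double bond of the alkene `C/[CH:6]=[CH:7]\OC(F)(F)F`, how high is the barrier of each of the two possible orientations, and in what do their transition states differ?

Start with the drawn structures. In the azide the methylsulfonyl group sits on N4, N5 is the central nitrogen, and N9 is the bare terminal nitrogen. As drawn, N5 carries a formal positive charge and N9 a formal negative one. In the alkene the methyl group sits on C6 and the trifluoromethoxy group on C7, with one hydrogen on each of these carbons. N4 and N9 are the two ends of the azide, C6 and C7 the two ends of the double bond, and each end of the azide can meet either carbon. That is the fork. One orientation is the trifluoromethoxy-bearing carbon at terminal nitrogen path, `CS(=O)(=O)[N:4]=[N+:5]=[N-:9].C/[CH:6]=[CH:7]\OC(F)(F)F>>CS(=O)(=O)[N:4]1[N:5]=[N:9][C@@H:7](OC(F)(F)F)[C@H:6]1C`, in which N4-C6 and N9-C7 form. The other is the trifluoromethoxy-bearing carbon at substituted nitrogen path, `CS(=O)(=O)[N:4]=[N+:5]=[N-:9].C/[CH:6]=[CH:7]\OC(F)(F)F>>CS(=O)(=O)[N:4]1[N:5]=[N:9][C@@H:6](C)[C@H:7]1OC(F)(F)F`, in which N4-C7 and N9-C6 form and which ends in `C[C@@H:6]1[N:9]=[N:5][N:4](S(C)(=O)=O)[C@@H:7]1OC(F)(F)F`. Each product is a five-membered ring holding N4, N5, N9, C6 and C7, and in each, C6-C7 drops to a single bond and N4-N5 drops to a single bond. The difference lies only in which end of the azide meets which carbon.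

Three questions stay open. Where on the path does each transition state stand, and how is charge spread over the reacting atoms? How high is each barrier? What sets the two transition states apart?

In each transition state the reacting atoms form a ring of five atoms. By bond order is meant the Wiberg bond order in the IAO basis, by charge the IAO charge, at B3LYP-D3(BJ)/def2-SVP. As to position, the transition state is early in both paths. The charges on the reacting atoms come next: the calculation shows N4 with a charge of -0.47 e at the transition state of the trifluoromethoxy-bearing carbon at terminal nitrogen path, C6 with a charge of -0.07 e and C7 with a charge of 0.03 e. The other orientation has N4 with a charge of -0.49 e at the transition state of the trifluoromethoxy-bearing carbon at substituted nitrogen path, C7 with a charge of 0.09 e and C6 with a charge of -0.13 e.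

How high are the barriers? The setting, unless another is named: electronic energy, ωB97M-V/def2-TZVP//B3LYP-D3(BJ)/def2-SVP, the gas phase, with a barrier measured from the separated molecules. Each path starts from the same two molecules, and the barrier in electronic energy above the separated molecules at ωB97M-V/def2-TZVP//B3LYP-D3(BJ)/def2-SVP in the gas phase on the trifluoromethoxy-bearing carbon at terminal nitrogen path, 22.6 kcal/mol, and that on the trifluoromethoxy-bearing carbon at substituted nitrogen path, 23.2 kcal/mol, are about the same. Put as a gap, the barrier in electronic energy above the separated molecules at ωB97M-V/def2-TZVP//B3LYP-D3(BJ)/def2-SVP in the gas phase of the trifluoromethoxy-bearing carbon at substituted nitrogen path and that of the trifluoromethoxy-bearing carbon at terminal nitrogen path lie 0.6 kcal/mol apart, which counts as about the same. On the verdict, the trifluoromethoxy-bearing carbon at terminal nitrogen path and the trifluoromethoxy-bearing carbon at substituted nitrogen path lie too close to name a winner.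

What then separates the transition states? One question is how evenly the two new bonds form, and here the synchronicity at the transition state of the trifluoromethoxy-bearing carbon at substituted nitrogen path, 0.79, is smaller than that at the transition state of the trifluoromethoxy-bearing carbon at terminal nitrogen path, 0.91. Which bond has come further in the second orientation? In the calculation, at the transition state of the trifluoromethoxy-bearing carbon at substituted nitrogen path, N4-C7 is less advanced than N9-C6. On two other measures, the two paths are about the same in the mean share of their change in bond order that the two forming bonds have made and the charge on N9, all at the transition state. Turning to the products, the reaction energy in electronic energy between the separate, relaxed molecules of the two sides at ωB97M-V/def2-TZVP//B3LYP-D3(BJ)/def2-SVP in the gas phase on the trifluoromethoxy-bearing carbon at substituted nitrogen path, -32.2 kcal/mol, is lower than that on the trifluoromethoxy-bearing carbon at terminal nitrogen path, -28.7 kcal/mol. A last pair of barriers completes the answer: the barrier in electronic energy above the separated molecules at B3LYP-D3(BJ)/def2-SVP in the gas phase on the trifluoromethoxy-bearing carbon at terminal nitrogen path, 15.4 kcal/mol, and that on the trifluoromethoxy-bearing carbon at substituted nitrogen path, 15.0 kcal/mol, are about the same.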